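Note to self: what can be said about this barrier before anything is computed for this molecule? Start with the drawings and see how much a set of related reactions can supply.

The reactant is `C#C[C@H:3](O)[C:9]#[N:7]`. C3 is a stereocentre carrying four things: a hydrogen, a hydroxyl group, a terminal ethynyl group and the cyano group, which is attached through its carbon, C9. N7 sits at the outer end of the cyano group, triply bonded to C9. The product is `C#C[C@H:3](O)[N+:7]#[C-:9]`. The ethynyl and hydroxyl groups are drawn unchanged. The two-atom unit is turned round: now N7 is attached to C3 and carries a formal positive charge, and C9 is the terminal atom with a formal negative charge. So the nitrile has become an isonitrile. Reading off the bonds: C3-N7 forms, C3-C9 breaks, and the triple bond between C9 and N7 is drawn triple on both sides. One molecule in, one molecule out. The reacting atoms C3, C9 and N7 form a ring of three atoms at the transition state.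

Which reactions can serve as a yardstick?

The class is defined by the bonds that form and break (C3-N7 forms, and C3-C9 breaks), by one reactant molecule and by the data set of Grambow, Pattanaik and Green, computed anew at B3LYP-D3(BJ)/def2-SVP; nothing else is shared by rule. The numbers of the class are counted over 49 of the reactions of this class from the data set of Grambow, Pattanaik and Green that we have computed anew, drawn by lot, each with a path of our own that joins its two ends.

Before the energies, the convention: unless something else is named, an energy here is an electronic energy at ωB97M-V/def2-TZVP on geometries from B3LYP-D3(BJ)/def2-SVP in the gas phase, and a barrier is counted from the minimum at the reactant end of the path. How high do these barriers lie? The anchor is a median barrier of the class of 58.4 kcal/mol in electronic energy above the minimum at the reactant end of the path. The spread around it is marked at one end by a 10th-percentile barrier of the class of 50.4 kcal/mol and at the other by a 90th-percentile barrier of the class of 62.9 kcal/mol. For the energy change from end to end the same set has a median reaction energy of the class of 20.3 kcal/mol in electronic energy.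

What does that make for my molecule, and how good was it? Checked afterwards, the class card's estimate of 58.4 kcal/mol for the barrier in electronic energy above the minimum at the reactant end of the path at ωB97M-V/def2-TZVP//B3LYP-D3(BJ)/def2-SVP in the gas phase, made without this reaction, came out 6.4 kcal/mol too high. How reliable is this way of estimating across the counted set? The leave-one-out test yields a mean absolute error of 6.3 kcal/mol for the card's own estimate of the barrier in electronic energy (the median of the other members), each member left out in turn.

Now this reaction's own energies. For the cyano migration in my molecule the calculation finds a barrier of 52.0 kcal/mol in electronic energy above the minimum at the reactant end of the path at ωB97M-V/def2-TZVP//B3LYP-D3(BJ)/def2-SVP in the gas phase. From nitrile to isonitrile it comes with a reaction energy of 16.3 kcal/mol in electronic energy between the minima at the two ends of the path at ωB97M-V/def2-TZVP//B3LYP-D3(BJ)/def2-SVP in the gas phase. As for where the saddle point sits along the path, the transition state is central.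

Lengths last. How stretched is the breaking bond at the saddle points of the counted set? There one finds a median C3-C9 length of 1.80 Å at the transition states of the class, with a 10th-percentile C3-C9 length of 1.69 Å. Carried over to my molecule for the breaking bond, the class card's estimate of 1.80 Å for C3-C9 at the transition state, made without this reaction, came out 0.19 Å too short. For the forming bond, the class card's estimate of 1.85 Å for C3-N7 at the transition state, made without this reaction, came out 0.17 Å too short. The optimised saddle point of this reaction itself has 2.02 Å for C3-N7 and 1.99 Å for C3-C9 at the transition state.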